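`CC(=O)N(C)c1ccc[c:4]([O:3][C:5](C)=[S:2])c1>>CC(=O)N(C)c1ccc[c:4]([S:2][C:5](C)=[O:3])c1`

`CC(C)(C)c1ccc[c:4]([O:3][C:5](C)=[S:2])c1>>CC(C)(C)c1ccc[c:4]([S:2][C:5](C)=[O:3])c1`

The pair shown is made of two reactions of a single class: each time, from left to right as drawn, a 1,3 shift of an aryl group from oxygen to sulfur in O-aryl thiono compounds.

Start with what both reactions share. The acetyl(methyl)amino member and the tert-butyl member each carry a benzene ring, and in each the reacting atoms are ring carbon C4, oxygen O3, carbon C5 and sulfur S2. C5 also holds a methyl group. On the left-hand side of each reaction, C4 is bonded to O3, O3 is singly bonded to C5, and C5 is double-bonded to S2, so the starting material is a thiono ester with the ring on oxygen. On the right-hand side, C4 is bonded to S2, S2 is singly bonded to C5, and C5 is double-bonded to O3, so the product is a thioester with the ring on sulfur. Reading across the arrow, the C4-S2 bond is new and the C4-O3 bond is gone. O3-C5 rises to a double bond and C5-S2 drops to a single bond. The one group that differs is a ring substituent: the acetyl(methyl)amino member has a ring-bound nitrogen carrying a methyl group and an acetyl group, and the tert-butyl member has in that place a carbon carrying three methyl groups. This group is bonded to none of the four reacting atoms. On both sides of each reaction it stands meta to C4, with one ring carbon between C4 and the ring carbon bearing it.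

A difference of 1.0 kcal/mol or less is too close to call; above that, the lower reaction energy is the more negative or less positive one; the same structures, those optimised in the gas phase, are used in both media; what is compared throughout is the electronic reaction energy at B3LYP-D3(BJ)/def2-SVP; both reaction energies are defined alike: the difference between the reactant and the product, each at its lowest located minimum, with the left-hand side subtracted.

The acetyl(methyl)amino member has a reaction energy of -12.6 kcal/mol in the gas phase, the tert-butyl member one of -11.0 kcal/mol; the two differ by 1.6 kcal/mol, with the acetyl(methyl)amino member the lower.

In a conductor-like polarizable continuum model of toluene the acetyl(methyl)amino member shows a reaction energy of -12.5 kcal/mol, the tert-butyl member one of -11.1 kcal/mol; the acetyl(methyl)amino member's reaction energy is the lower of the two, by 1.4 kcal/mol.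

The tert-butyl member's reaction energy less the acetyl(methyl)amino member's equals the energy of an exchange on paper, in which the tert-butyl member's reaction runs forwards and the acetyl(methyl)amino member's backwards.

The shifts from the gas phase to the conductor-like model of toluene are +0.1 kcal/mol (the acetyl(methyl)amino member) and -0.1 kcal/mol (the tert-butyl member): the difference goes from +1.6 kcal/mol to +1.4 kcal/mol, a change of 0.2 kcal/mol.

For this class the count runs over 160 pairs, which draw on 145 reactions: by size, reaction energies shift by 0.3 kcal/mol in the median and differences change by 0.1 kcal/mol; eight in ten differences change by no more than 0.3 kcal/mol; a lower member is named in the gas phase in 60 pairs; in the conductor-like model of toluene that member stays lower in 53, gives way in none, and the call is too close in 7; this pair is one of the pairs counted for the class.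

Looking ahead to the next pair of this class, carry the difference in the gas phase over unchanged; eight times out of ten the difference in the conductor-like model of toluene lies within 0.3 kcal/mol of that; in 53 of the 60 ranked pairs the lower member stays the same; one reaction energy alone shifts by 0.3 kcal/mol in the median, at least double the 0.1 kcal/mol of a difference; the accuracy of the continuum model is not what these counts test.

This pair: a change of 0.2 kcal/mol in the difference, within the 0.3 kcal/mol that covers eight pairs in ten; in the gas phase as in the conductor-like model of toluene, the lower reaction energy belongs to the acetyl(methyl)amino member.

How often such an estimate holds was counted on some computed cases of the class; for further cases it may hold less often.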